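`Br[c:5]1[cH:4][cH:2]o[cH:7]1.C[C:1](c1ncco1)=[S:9]`

A bromine atom sits on C5, next to the reacting furan carbon C7, and a methyl group and an oxazole ring sit on the reacting thiocarbonyl carbon C1 in `Br[c:5]1[cH:4][cH:2]o[cH:7]1.C[C:1](c1ncco1)=[S:9]>>C[C@@:1]1(c2ncco2)[C@@H:2]2O[C@@H:7]([C:5](Br)=[CH:4]2)[S:9]1`. The step drawn here, read from left to right, is a hetero-Diels-Alder reaction of a diene with a thiocarbonyl compound. The bromofuran supplies the diene, with C2 and C7 as its ends, each bearing one hydrogen and bonded to the ring oxygen. The thioketone supplies the carbon-sulfur double bond C1-S9. Two bonds form: C2-C1 joins the end beside C4 to the thiocarbonyl carbon, and C7-S9 joins the end beside the bromine-bearing C5 to sulfur. C1-S9, C2-C4 and C5-C7 each drop to a single bond, and C4-C5 rises to a double bond. The product is a bridged bicycle with C2 and C7 as bridgeheads, spanned by the oxygen, by the new C4-C5 double bond and by C1-S9; C1 now bears the methyl group, the oxazole ring, S9 and C2. Both barriers are electronic energies in the gas phase, counted from the separated molecules, on geometries from B3LYP-D3(BJ)/def2-SVP. The barrier of this step: 18.8 kcal/mol at B3LYP/def2-SVP; 8.2 kcal/mol at B3LYP-D3(BJ)/def2-SVP; the move, -10.6 kcal/mol. That move has a median of -12.4 kcal/mol in its class (148 steps computed alike) and runs from -14.7 kcal/mol to -9.6 kcal/mol in eight of ten: this step lies inside that span. What carries over to a next step computed alike is the barrier at B3LYP/def2-SVP plus the class's median, with an allowance of 2.8 kcal/mol, as an estimate of the barrier at B3LYP-D3(BJ)/def2-SVP: in the class itself that held for eight of ten or more of the steps. Taken as it is, this step's barrier at B3LYP/def2-SVP misses the one at B3LYP-D3(BJ)/def2-SVP by 10.6 kcal/mol; the sum with the median, 6.4 kcal/mol, is 1.8 kcal/mol off, within the allowance. This step does not belong to the 148 steps counted.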